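Student: How high is the barrier when `C=[C:7](C)[CH:2]([OH:1])N(N)N` splits into `C=CC` and `NN(N)C=O`, and what does the saddle point look like?

Tutor: Let me begin with what a forecaster thought on seeing only the structures. The forecaster pictured a fragmentation in which the hydroxyl hydrogen goes over to the vinylic carbon inside a small ring of reacting atoms. It reasoned that such a tight ring would force a bent hydrogen transfer, and that the barrier should therefore be a high one. The forecaster argued that two features should bring it down again. It thought that the lone pair of the nitrogen on C2 could push electron density toward C2 as that carbon parts from C7, and that this would stabilise the developing carbonyl group. It reasoned further that C7 should bear developing negative charge better than an alkyl carbon would. For the geometry, the forecaster expected the hydrogen to be substantially detached from oxygen but not firmly bound to carbon. It judged that both distances would be intermediate between bonded and non-bonded values, and it assumed a reaction energy close to zero. From these two points the forecaster concluded that the transition state would be central.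

Now read the drawn structures yourself. In the reactant, H1 sits on O1, O1 sits on C2, and C2 is bonded to C7, the middle carbon of the propenyl group. In the products, the former H1 is on C7 in the alkene, and C2 and O1 belong to the carbonyl compound. So C7-H1 forms, H1-O1 breaks and C7-C2 breaks. At the saddle point the reacting atoms O1, H1, C7 and C2 form a ring of four atoms.

The RGD1 data set reports no path followed from this saddle point at a DFT level; it assigned the saddle point to this reaction with a trained classifier. The saddle point and the energies are the set's: electronic energies at B3LYP-D3/TZVP in the gas phase, each side as the set optimised it, each molecule on its own. Ours, at B3LYP-D3(BJ)/def2-SVP on the set's geometries, are the bond orders (Wiberg, IAO basis) and the IAO charges.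

Take the hydrogen and its new partner to begin with. The optimised saddle point has C7-H1 at 1.58 Å at the transition state. The forecast of 1.42 Å for C7-H1 came out 0.16 Å too short. Next look at the hydrogen and the oxygen, where the same structure has H1-O1 at 1.17 Å. For this second distance: the forecast of 1.25 Å for H1-O1 came out 0.08 Å too long, which counts as a hit. The carbon-carbon bond of the ring appears as C7-C2 at 2.21 Å.

How far has each bond come? In terms of bond order, C7-H1 stands at 32% of its change in bond order, and H1-O1 stands at 46% of its change in bond order. For the third bond, C7-C2 stands at 71% of its change in bond order. Set against the new bond to hydrogen, at the transition state, C7-H1 is less advanced than C7-C2. The overall figure is this: on average the three forming and breaking bonds stand at 50% of their change in bond order at the transition state. As to the look of the saddle point, the blind forecast that the transition state would be central holds: this is a central transition state.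

That leaves the energies. The two sides are separated by a reaction energy that comes to -0.1 kcal/mol. For the way back, the calculation finds a reverse barrier above the separate products that comes to 73.7 kcal/mol. Your own question, the forward direction, is answered by a barrier above the reactant that comes to 73.5 kcal/mol. The blind forecast of 58.0 kcal/mol for the barrier came out 15.5 kcal/mol too low.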